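`[CH2:4]1[C@H:1]([c:7]2onc(Cc3ccccc3)n2)[N:3]([CH2:6][CH2:2][CH2:5]1)C(NCc1ccsc1)=O`

Start with what holds still: every bond survives the step, along with the urea on N3 and its thienylmethyl arm, the oxadiazole attached through C7 to C1, and the benzyl group on that oxadiazole. Here is the molecule, drawn alike at both ends:

`[CH2:4]1[C@H:1]([c:7]2onc(Cc3ccccc3)n2)[N:3]([CH2:6][CH2:2][CH2:5]1)C(NCc1ccsc1)=O`

The energies and geometries were taken from the neural network potential OrbMol v2. The atoms that travel are C6-C2-C5-C4-C1-N3, the whole saturated ring, with N3 as the urea nitrogen and C1 as the carbon carrying the oxadiazole. The step is a piperidine ring passing out of its chair. From the chair the ring passes to a twist-boat. C7 on C1 is equatorial in the starting chair.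

The forecaster began at N3. The urea carbonyl, it reasoned, held that nitrogen nearly planar and drew its lone pair into the carbonyl, which flattened the ring there, softened the nearby torsions and made leaving the chair somewhat cheaper than in a plain saturated ring. It took C7 on C1 as the key feature: from this starting position the oxadiazole lay near the plane of the urea and pressed against the carbonyl oxygen or the urea hydrogen, leaving the starting chair strained. Moving towards the twist-boat let the C6-N3-C1-C7 arrangement rotate and carried C7 out of the urea plane, and the forecaster credited that relief to both the end point and the barrier, placing each below the values of an unstrained parent ring. It assigned the small, flat oxadiazole little steric cost of its own and let the benzyl and thienylmethyl arms simply follow along. A possible contact between the urea hydrogen and an oxadiazole nitrogen seemed likely to persist in both forms and roughly cancel.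

Now the calculation. Energies are gas-phase electronic energy, counted from the starting minimum. The path passes through a saddle point 7.9 kcal/mol above the start. The path was traced from one initial conformer. On the barrier the forecaster said 9.5 kcal/mol, which is 1.6 kcal/mol too high. Counted from the start, the final form is 3.2 kcal/mol higher. On end minus start the forecaster named 3.5 kcal/mol, which is 0.3 kcal/mol too high. The twist-boat sits behind a return barrier of 4.7 kcal/mol.

Two geometric readouts track the ring along the path. At the saddle point the sum of the three bond angles at N3 comes to 342°; it is about 345° in the chair and about 345° in the twist-boat. The ring's puckering amplitude moves from 0.59 Å through 0.59 Å at the transition state to 0.80 Å.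

Now the footing for these notes. The potential aims to copy ωB97M-V with def2-TZVPD. One last boundary belongs here. The opposite chair lies beyond this step and was left out.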